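`CO[C:3](C)=[C:5]=O.COC(C[CH:2]=[O:6])OC>>COC(C[C@@H:2]1[C@:3](C)(OC)[C:5](=O)[O:6]1)OC`

`CO[C:3](C)=[C:5]=O.COCC[CH:2]=[O:6]>>COCC[C@H:2]1[C@@:3](C)(OC)[C:5](=O)[O:6]1`

One class holds both reactions shown: taken from left to right as drawn, either one is a [2+2] cycloaddition of a ketene with a carbonyl compound to a beta-lactone.

One group is changed between the two structures: the aldehyde of the dimethoxymethyl member ends in a dimethoxymethyl group, and the aldehyde of the methoxymethyl member ends in a methoxymethyl group, with a hydrogen in the place of one methoxy group. The left-hand side of each reaction holds two molecules. One is the ketene, whose C3 carries a methoxy group and a methyl group and is doubly bonded to C5. The other is the aldehyde, whose carbonyl carbon C2 is doubly bonded to O6. The right-hand side of each holds one molecule, a beta-lactone, and its ring has four members. Two bonds form in both reactions, C3-C2 and C5-O6, and these close the ring of C2, C3, C5 and O6. C3-C5 drops to a single bond, and C2-O6 drops to a single bond. The changed group sits further off on both sides: it stands on no atom whose bonds change, and next to none. One methylene carbon lies between it and C2, in the aldehyde and in the beta-lactone alike.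

Reactants and products keep the structures optimised at B3LYP-D3(BJ)/def2-SVP, where their harmonic frequencies are computed as well; the level B3LYP-D3(BJ)/def2-SVP and the gas phase are common to the four reaction energies; either member's reaction energy is a difference between the separate, relaxed molecules of the two sides: right-hand side less left-hand side; lower means further towards the negative; at 1.0 kcal/mol or less apart, two reaction energies are too close to call; free energy is meant at 298.15 K, with each molecule as an ideal gas at 1 atm; both reactions join two molecules into one; the entropy lost with the free motion of two molecules enters only the free energy, with a plus sign.

The reaction energies in electronic energy are -45.0 kcal/mol (the dimethoxymethyl member) and -43.6 kcal/mol (the methoxymethyl member): a difference of 1.4 kcal/mol, and the dimethoxymethyl member lies lower.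

The dimethoxymethyl member's reaction energy in free energy amounts to -25.8 kcal/mol, the methoxymethyl member's to -24.8 kcal/mol: too close to call, the difference being 1.0 kcal/mol.

Run the methoxymethyl member's reaction forwards and the dimethoxymethyl member's backwards, on paper: the energy of that exchange is the methoxymethyl member's reaction energy less the dimethoxymethyl member's.

The dimethoxymethyl member's reaction energy shifts by +19.2 kcal/mol between electronic energy and free energy; the methoxymethyl member's shifts by +18.8 kcal/mol; the difference reads +1.4 kcal/mol in electronic energy and +1.0 kcal/mol in free energy and so changes by 0.4 kcal/mol.

The count for this class covers 461 pairs built from 357 reactions: one reaction energy shifts by 18.1 kcal/mol and a pair's difference by 0.3 kcal/mol (median sizes); in eight pairs out of ten the difference changes by 0.7 kcal/mol at most; ranking is possible in electronic energy for 393 pairs: in free energy the ranking comes out the same in 378, opposite in none, too close to call in 15; this pair is part of that count.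

Looking ahead to the next pair of this class, carry the difference in electronic energy over unchanged; eight times out of ten the difference in free energy lies within 0.7 kcal/mol of that; in 378 of the 393 ranked pairs the lower member stays the same; single reaction energies are shifted at least twice as much, 18.1 kcal/mol against 0.3 kcal/mol in the median; the counts compare one setting with the other and give no verdict on the harmonic treatment.

The rule, applied to this pair, misses by 0.4 kcal/mol, within the 0.7 kcal/mol allowed; the ranking that can be given in electronic energy, with the dimethoxymethyl member lower, is too close to call in free energy.

How often such an estimate holds was counted on some computed cases of the class; for further cases it may hold less often.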